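`c1ncc(N)cc1-c1s[c:4]([NH:7][C:1](=[O:2])[C:5]([CH3:3])(C)[NH2:9])[n:8]c1C(=O)C`
`C(c1[c:11]([NH:10][C:16](=[O:14])/[C:15]([C:12]#N)=C/N(C)C)nn(n1)-c1ccccc1)(c1c2c(cccc2)[nH]c1C)=O`

The part that moves is the amide link: C1-N7 in `c1ncc(N)cc1-c1s[c:4]([NH:7][C:1](=[O:2])[C:5]([CH3:3])(C)[NH2:9])[n:8]c1C(=O)C`, molecule A, and C16-N10 in `C(c1[c:11]([NH:10][C:16](=[O:14])/[C:15]([C:12]#N)=C/N(C)C)nn(n1)-c1ccccc1)(c1c2c(cccc2)[nH]c1C)=O`, molecule B. The step, each time, is a turn around the carbon-nitrogen bond of an N-aryl amide. The drawings share the essentials of this link. Each nitrogen carries one hydrogen, H7 or H10, and one ring carbon, C4 or C11, and each carbonyl carbon carries its oxygen, O2 or O14. The differences lie at both ends of the axis. In molecule A, C4 belongs to a thiazole ring, between sulfur and N8; that ring also bears an acetyl group and an aminopyridine ring. C1 is bonded to C5, a saturated carbon with two methyl groups and an amino group. In molecule B, C11 belongs to a triazole ring with a phenyl group on its central nitrogen, and the neighbouring ring carbon bears a ketone leading to a methylindole. C16 is bonded to C15, an alkene carbon with a cyano group and a dimethylaminomethylidene arm. Behind both energies and geometries stands a neural network potential named OrbMol v2.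

Molecule A comes first, starting with the atoms that exchange sides. Before the turn C4 of molecule A stands on the side of O2, and after the turn H7 does. At the transition state the torsion O2-C1-N7-H7 of molecule A comes to 76°; it is about 180° before the turn and about 5° after the turn. The torsion O2-C1-N7-C4 of molecule A is about 0° before the turn, -59° at the saddle point and about -170° after the turn. At the saddle point C4 and H7 of molecule A straddle the carbonyl plane and lean toward O2. Attention then passes to the axis and its nitrogen. At the transition state C1-N7 of molecule A comes to 1.47 Å; it is 1.37 Å before the turn and 1.40 Å after the turn. The sum of the three bond angles at N7 of molecule A reads about 345° in the transition structure, against 360° before the turn and 360° after the turn. A turn about C4-N7 of molecule A comes with the motion: at the transition state the tilt about C4-N7, counted from flat, of molecule A comes to about 35°; it is about 0° before the turn and about 30° after the turn. C1-C5 of molecule A turns as well on the way, and the torsion angle N7-C1-C5-C3 of molecule A moves from about 105° through 59° at the saddle to about 170°. The amino group on C5 carries H9, and N8 sits in the thiazole ring, which gives one contact worth following across the two ends of the amide. The distance H9···N8 of molecule A is 5.8 Å before the turn, 4.5 Å in the transition state and 2.1 Å after the turn. The measure is gas-phase electronic energy, from the starting minimum. The turn meets a 16.6 kcal/mol barrier for molecule A, alongside a return barrier of molecule A of 9.2 kcal/mol. One starting conformer of each molecule was followed. The step of molecule A ends 7.4 kcal/mol above its start.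

Molecule B can be read in the same order. C11 and H10 of molecule B trade places: C11 is on the side of O14 before the turn, H10 after the turn. The torsion angle O14-C16-N10-H10 of molecule B goes from about 180° before the turn to 116° at the transition state and to about 20° after the turn. The torsion angle O14-C16-N10-C11 of molecule B is about 0° before the turn, -112° at the transition state and about -150° after the turn. At the saddle point C11 and H10 of molecule B straddle the carbonyl plane and lean away from O14. C16-N10 of molecule B reads 1.44 Å at the transition state, against 1.38 Å before the turn and 1.39 Å after the turn. The angle sum at N10 of molecule B is 360° before the turn, about 340° at the saddle point and 359° after the turn. C11-N10 of molecule B turns as well on the way. On the alkene side of the carbonyl carbon, the drawing directs attention to the bond to C15. C16-C15 of molecule B moves from 1.49 Å through 1.48 Å in the transition structure to 1.48 Å. The departure from flat about C16-C15 of molecule B goes from about 0° before the turn to about 0° at the saddle and to about 25° after the turn. The energy profile contains a climb of 11.2 kcal/mol to the saddle point for molecule B and a return barrier of molecule B of 7.4 kcal/mol. A single way over the top was found in each molecule, and more may exist. The second minimum of molecule B sits 3.8 kcal/mol above the first. OrbMol v2 was built to copy ωB97M-V with def2-TZVPD.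

The two profiles can now be set side by side. The barrier of molecule A is 5.4 kcal/mol higher than that of molecule B. Between the drawings, the ring on the nitrogen and the group on the carbonyl carbon both change. These are different molecules, so a gap in barrier need not come from the axis alone.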